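How high is the barrier of the step `[CH2:8]=[CH:3][CH:2]=[CH2:9].Fc1cc(F)cc(C[CH:7]=[O:6])c1>>Fc1cc(F)cc(C[C@H:7]2[CH2:8][CH:3]=[CH:2][CH2:9][O:6]2)c1` at each of several levels of theory, and by how much does each barrier differ from that of the level at which the geometry was found?

Two bonds have to be made, C8-C7 and C9-O6, and no bond has to be broken outright. C7-O6 drops to a single bond, as do C8-C3 and C2-C9, and C3-C2 rises to a double bond. The product therefore holds a ring of six atoms: O6, C7, C8, C3, C2 and C9. The step drawn here, read from left to right, is a hetero-Diels-Alder reaction of a diene with a heterodienophile.

The saddle point and the minima on both sides were optimised at B3LYP-D3(BJ)/def2-SVP in the gas phase. At the saddle point the reacting atoms form a ring of six atoms, and the shape is endo. Every other level is a single point on those geometries. What barrier does each level give for this saddle point? What reaction energy goes with it? And what is the shift at each level against the geometry's own?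

Unless something else is named, barriers are counted from the separated molecules and given in electronic energy, in the gas phase, at B3LYP-D3(BJ)/def2-SVP. The geometry's own level gives a barrier of 17.2 kcal/mol at B3LYP-D3(BJ)/def2-SVP in the gas phase, in electronic energy, above the separated molecules. With the dispersion term left out of the energy, the calculation gives a barrier of 28.1 kcal/mol at B3LYP/def2-SVP//B3LYP-D3(BJ)/def2-SVP in the gas phase, in electronic energy, above the separated molecules. The next functional, on the same basis set, comes to a barrier of 20.6 kcal/mol at ωB97X-D/def2-SVP//B3LYP-D3(BJ)/def2-SVP in the gas phase, in electronic energy, above the separated molecules. That functional on the second basis set has a barrier of 24.5 kcal/mol at ωB97X-D/def2-TZVP//B3LYP-D3(BJ)/def2-SVP in the gas phase, in electronic energy, above the separated molecules. Another functional on this second basis set yields a barrier of 23.6 kcal/mol at M06-2X/def2-TZVP//B3LYP-D3(BJ)/def2-SVP in the gas phase, in electronic energy, above the separated molecules. The remaining level has a barrier of 18.7 kcal/mol at PBE0-D3(BJ)/def2-TZVP//B3LYP-D3(BJ)/def2-SVP in the gas phase, in electronic energy, above the separated molecules.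

Now the energy of the product against the reactants. The geometry's own level gives a -28.8 kcal/mol reaction energy at B3LYP-D3(BJ)/def2-SVP in the gas phase, in electronic energy, between the separate, relaxed molecules of the two sides. With the dispersion term left out, the step has a -22.7 kcal/mol reaction energy at B3LYP/def2-SVP//B3LYP-D3(BJ)/def2-SVP in the gas phase, in electronic energy, between the separate, relaxed molecules of the two sides. The next functional shows a -34.4 kcal/mol reaction energy at ωB97X-D/def2-SVP//B3LYP-D3(BJ)/def2-SVP in the gas phase, in electronic energy, between the separate, relaxed molecules of the two sides on the first basis set. On the second basis set it shows a -28.1 kcal/mol reaction energy at ωB97X-D/def2-TZVP//B3LYP-D3(BJ)/def2-SVP in the gas phase, in electronic energy, between the separate, relaxed molecules of the two sides. Another functional on this basis set yields a -29.8 kcal/mol reaction energy at M06-2X/def2-TZVP//B3LYP-D3(BJ)/def2-SVP in the gas phase, in electronic energy, between the separate, relaxed molecules of the two sides. The remaining level has a -32.2 kcal/mol reaction energy at PBE0-D3(BJ)/def2-TZVP//B3LYP-D3(BJ)/def2-SVP in the gas phase, in electronic energy, between the separate, relaxed molecules of the two sides.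

That leaves the shifts of the barrier against the geometry's own level. As for the dispersion term, at B3LYP-D3(BJ)/def2-SVP, in electronic energy, the D3(BJ) dispersion term lowers the barrier, counted from the separated molecules, by 10.9 kcal/mol. For the next functional on the first basis set, from B3LYP-D3(BJ)/def2-SVP to ωB97X-D/def2-SVP//B3LYP-D3(BJ)/def2-SVP the barrier, counted from the separated molecules, rises by 3.4 kcal/mol; both barriers are in electronic energy in the gas phase. Then, on the second basis set, from B3LYP-D3(BJ)/def2-SVP to ωB97X-D/def2-TZVP//B3LYP-D3(BJ)/def2-SVP the barrier, counted from the separated molecules, rises by 7.3 kcal/mol; both barriers are in electronic energy in the gas phase. For the other functional on this basis set, from B3LYP-D3(BJ)/def2-SVP to M06-2X/def2-TZVP//B3LYP-D3(BJ)/def2-SVP the barrier, counted from the separated molecules, rises by 6.4 kcal/mol; both barriers are in electronic energy in the gas phase. And for the remaining level, from B3LYP-D3(BJ)/def2-SVP to PBE0-D3(BJ)/def2-TZVP//B3LYP-D3(BJ)/def2-SVP the barrier, counted from the separated molecules, rises by 1.5 kcal/mol; both barriers are in electronic energy in the gas phase.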